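In `FC(F)[CH2:5][OH:4].C1CC1[N:6]=[CH2:3]>>FC(F)[CH:5]=[O:4].C1CC1[NH:6][CH3:3]`, the bonds to be made are H5-C3 and H4-N6, and the bonds to be broken are H5-C5 and O4-H4.

As drawn, from left to right, this step is an uncatalysed transfer of two hydrogens from an alcohol to an imine.

Where do the two hydrogens start? The alcohol `FC(F)[CH2:5][OH:4]` holds H4 on its oxygen, O4, and H5 on C5, the carbon that bears O4. C5 also carries a further hydrogen and a difluoromethyl group, whose carbon holds two fluorines and one hydrogen.

What receives them? The imine `C1CC1[N:6]=[CH2:3]` has a double bond between N6 and C3. C3 is a methylene end, and N6 bears a cyclopropyl group.

Where does each hydrogen go? H4 passes from O4 to N6, and H5 passes from C5 to C3. O4 and C5 are bonded to each other, and so are N6 and C3.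

What becomes of those two bonds? C5-O4 rises to a double bond. C3-N6 drops to a single bond.

What stands on the right of the arrow? The products are the aldehyde `FC(F)[CH:5]=[O:4]` and the amine `C1CC1[NH:6][CH3:3]`, in which N6 bears the former H4, the cyclopropyl group and C3, now a methyl group.

Barriers are told in electronic energy, at B3LYP-D3(BJ)/def2-SVP; a solvent model enters by single points alone, on the geometries optimised in the gas phase; each barrier stands above the separated molecules.

This step's barrier stands at 18.9 kcal/mol in the gas phase and at 20.1 kcal/mol in a conductor-like polarizable continuum model of acetonitrile; that makes a shift of +1.2 kcal/mol.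

Across the 167 steps counted in this class, the median of the shifts is +1.3 kcal/mol, and +0.6 kcal/mol to +1.9 kcal/mol is the span of eight in ten; this step belongs to those counted and lies within that span.

With a further step of the class in view, add 1.3 kcal/mol to its barrier in the gas phase to estimate the one in the conductor-like model of acetonitrile; that estimate has a margin of 0.7 kcal/mol, the span's greatest distance from the median; no error of a continuum model is in that margin, only the spread of the shift; at 0.7 kcal/mol the margin is over half of the median's 1.3 kcal/mol: the rule says which way the barrier shifts rather than how far.

For the step at hand, 18.9 kcal/mol plus 1.3 kcal/mol gives 20.2 kcal/mol, and the calculation in the conductor-like model of acetonitrile has 20.1 kcal/mol; the two lie 0.1 kcal/mol apart, inside the margin; had nothing been added, 1.2 kcal/mol would lie between the two. This step's gas-phase barrier is better taken from ωB97M-V/def2-TZVP, which on the same geometries gives 30.3 kcal/mol.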